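A: The forecaster could see the two drawn structures, `C=CO[C@H](C)C=C` on one side and `C/C=C/CCC=O` on the other, and it was told which bonds change. It saw no length, no energy and no bond order from any calculation.

B: Then read the drawing for me, with labels.

A: Here is the labelled reaction: `C[C@@H:7]([O:9][CH:2]=[CH2:6])[CH:3]=[CH2:8]>>C/[CH:7]=[CH:3]/[CH2:8][CH2:6][CH:2]=[O:9]`. O9 links the vinyl carbon C2 to C7, and C7 carries a methyl group and the second vinyl unit. C6-C8 forms between two terminal methylene carbons. O9-C7 breaks. C2-O9 rises to a double bond, and C7-C3 rises to a double bond. C6-C2 drops to a single bond, and C3-C8 drops to a single bond. The six reacting atoms close a ring at the transition state.

B: How did the forecaster get from that to distances?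

A: The forecaster pictured a chair-like ring of the six atoms with no ionic intermediate. The forecaster reasoned that the methyl group on C7 would stabilise partial positive character there as the bond to oxygen loosens. It expected the carbon-oxygen distance to be stretched well past a normal bond for that reason. It expected the new carbon-carbon contact to be long, and that it would be the longer of the two.

B: And the position of the saddle point?

A: The forecaster judged that the changes in bond order would be roughly midway, so it guessed a central transition state.

B: The barrier?

A: The forecaster thought the methyl group could take a pseudo-equatorial place in the chair, so it expected no extra penalty from the substituent. It reasoned that the methyl assistance should bring the barrier somewhat below that of the unsubstituted parent.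

B: Now the calculation. What kind of saddle point is it?

A: The reacting atoms form a ring of six in a chair, and the calculation gives a single imaginary frequency of 411i cm-1. On the profile, the path has a single stage.

B: The two distances?

A: The calculation gives C6-C8 at 2.38 Å and O9-C7 at 1.94 Å at the transition state. For reference, the ends of the path show O9-C7 at 1.43 Å at the reactant end of the path and C6-C8 at 1.54 Å at the product end of the path.

B: How far have the bonds changed? Say what your measure is.

A: On the measure, the bond orders are of Wiberg's kind, in the IAO basis and the charges are IAO charges, at B3LYP-D3(BJ)/def2-SVP. The saddle point shows a bond order of 0.30 for C6-C8 at the transition state and a bond order of 0.41 for O9-C7. In terms of progress, C6-C8 has made 30% of its change in bond order, and O9-C7 has made 56% of its change in bond order. On average, the two forming and breaking bonds have made 43% of their change in bond order on average.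

B: Does charge gather on C7 or on O9?

A: For C7 the calculation gives a charge of 0.11 e on C7 at the reactant end of the path and a charge of 0.04 e on C7 at the transition state. For O9 it gives a charge of -0.34 e on O9 at the reactant end of the path and a charge of -0.43 e on O9 at the transition state. On this measure C7 becomes less positive, so the forecaster's guess that positive character would develop there does not hold.

B: Energies, with the convention.

A: For the convention, barriers are counted from the reactant at its lowest located minimum; unless something else is named they are given in electronic energy with zero-point energy, in the gas phase, at ωB97M-V/def2-TZVP//B3LYP-D3(BJ)/def2-SVP. The calculation gives a 29.7 kcal/mol barrier in electronic energy with zero-point energy above the reactant at its lowest located minimum at ωB97M-V/def2-TZVP//B3LYP-D3(BJ)/def2-SVP in the gas phase. It also gives a reaction energy of -17.6 kcal/mol in electronic energy with zero-point energy between the separate, relaxed molecules of the two sides at ωB97M-V/def2-TZVP//B3LYP-D3(BJ)/def2-SVP in the gas phase.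

B: Then the guesses, one at a time. The new carbon-carbon contact?

A: On that distance, the blind forecast of 2.25 Å for C6-C8 at the transition state came out 0.13 Å too short, which counts as a hit.

B: The carbon-oxygen bond?

A: There, the forecast of 1.98 Å for O9-C7 came out 0.04 Å too long, which counts as a hit.

B: The position on the path?

A: On that point, the blind forecast that the transition state would be central holds: the saddle point is central.

B: And the height?

A: On the energy, the blind forecast of 25.5 kcal/mol for the barrier in electronic energy with zero-point energy above the reactant at its lowest located minimum at ωB97M-V/def2-TZVP//B3LYP-D3(BJ)/def2-SVP in the gas phase came out 4.2 kcal/mol too low.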